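Note to self, reacting atoms and their neighbours, with the step as drawn: `C[CH:7]([NH:6][NH:1]C=O)[CH3:9]>>C/[CH:7]=[NH+:6]\[N:1]=C/[O-].[CH4:9]`. On the left, N1 carries H1 and a formyl group. Its neighbour N6 is bonded to C7, and C7 carries two methyl groups, one of which is C9. On the right, C7 and N6 are doubly bonded, N6 has a formal plus charge, the oxygen has a formal minus charge, and the second product is methane.

Reading across the arrow, H1 leaves N1 and ends up on C9, and C9 leaves C7. So C9-H1 forms, while C7-C9 and N1-H1 break. C7-N6 rises to a double bond, as does the bond from N1 to the formyl carbon, and the formyl C=O drops to a single bond.

The saddle point and the minima on both sides were optimised at B3LYP-D3(BJ)/def2-SVP, and every other level here is a single point on those geometries. That leaves three things to look up for this one saddle point. How high is the barrier at each level? How far apart do the levels put it? What does the dispersion term do to it?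

Convention for these notes: barriers are counted from the minimum at the reactant end of the path; unless something else is named they are given in electronic energy, in the gas phase, at B3LYP-D3(BJ)/def2-SVP. The optimising level itself gives a barrier of 68.9 kcal/mol in electronic energy above the minimum at the reactant end of the path at B3LYP-D3(BJ)/def2-SVP in the gas phase. With the dispersion term removed, the same geometries have a barrier of 68.9 kcal/mol in electronic energy above the minimum at the reactant end of the path at B3LYP/def2-SVP//B3LYP-D3(BJ)/def2-SVP in the gas phase. The remaining level on those geometries comes out at a barrier of 74.0 kcal/mol in electronic energy above the minimum at the reactant end of the path at ωB97M-V/def2-TZVP//B3LYP-D3(BJ)/def2-SVP in the gas phase.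

Now the other end of the path, with the same three levels in the same order. The optimising level has a reaction energy of 18.2 kcal/mol in electronic energy between the minima at the two ends of the path at B3LYP-D3(BJ)/def2-SVP in the gas phase. Next to it stands a reaction energy of 15.8 kcal/mol in electronic energy between the minima at the two ends of the path at B3LYP/def2-SVP//B3LYP-D3(BJ)/def2-SVP in the gas phase. The remaining level on those geometries yields a reaction energy of 21.6 kcal/mol in electronic energy between the minima at the two ends of the path at ωB97M-V/def2-TZVP//B3LYP-D3(BJ)/def2-SVP in the gas phase.

Back to the barrier for the shifts, in that order again. The dispersion term comes up next, and at B3LYP-D3(BJ)/def2-SVP, in electronic energy, the D3(BJ) dispersion term moves the barrier, counted from the minimum at the reactant end of the path, by 0.0 kcal/mol, which counts as about the same. As for the remaining level, going from B3LYP-D3(BJ)/def2-SVP to ωB97M-V/def2-TZVP//B3LYP-D3(BJ)/def2-SVP, in electronic energy in the gas phase, raises the barrier, counted from the minimum at the reactant end of the path, by 5.1 kcal/mol.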